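The structures as drawn show which groups sit on or next to the reacting atoms: `COC(=O)[C:5](C#N)=[N+:7]=[N-:4].N#C[CH:9]=[CH2:3]>>COC(=O)[C@:5]1(C#N)[N:7]=[N:4][C@@H:9](C#N)[CH2:3]1`.

The step drawn here, read from left to right, is a 1,3-dipolar cycloaddition of a diazo compound to an alkene.

What sits at the reacting atoms of the diazo compound? C5 carries a methyl ester group and a cyano group, and it bears no hydrogen. N7 is the inner nitrogen of the diazo unit, drawn with a formal positive charge. N4 is the terminal nitrogen, drawn with a formal negative charge. Neither nitrogen bears a substituent.

What sits at the reacting atoms of the alkene? C9 carries a cyano group and one hydrogen. C3 is the methylene end, with two hydrogens and no other group. A double bond joins these two carbons in the reactant.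

Which new bonds join the two molecules? Two bonds form. C5-C3 forms between the diazo carbon and the methylene end of the alkene. N4-C9 forms between the terminal nitrogen and the alkene carbon that carries the cyano group.

Which bonds already present change as drawn? C5-N7 drops to a single bond, and C3-C9 drops to a single bond. N7 and N4 stand joined by a double bond in the product, and neither formal charge remains.

What is new in the product? It holds a ring of five atoms, with C5 and C9 as its two stereocentres. C5 keeps the ester and cyano groups, C9 keeps its cyano group and hydrogen, and C3 is a ring methylene between them.

Both barriers are electronic energies in the gas phase, counted from the separated molecules, on geometries from B3LYP-D3(BJ)/def2-SVP. This step's barrier reads 16.2 kcal/mol at B3LYP-D3(BJ)/def2-SVP and 18.9 kcal/mol at B3LYP-D3(BJ)/def2-TZVP, a move by +2.7 kcal/mol. The 633 steps of its class computed alike show +2.9 kcal/mol in the median for that change, eight of ten between +2.1 kcal/mol and +4.3 kcal/mol: this step lies inside that span. What to allow for on a next step of this class computed alike: 1.4 kcal/mol around the barrier at B3LYP-D3(BJ)/def2-SVP with the class's median added, as in eight of ten or more of these steps. For this step the sum is 19.1 kcal/mol and the barrier at B3LYP-D3(BJ)/def2-TZVP 18.9 kcal/mol: 0.2 kcal/mol apart, within the allowance.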